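I start with what is drawn. The vinyl member is `C=C[C:3]12O[N:9]1[C:4](C)=[CH:6]2`, the iminomethyl (cis) member is `[H]/N=C\[C:3]12O[N:9]1[C:4](C)=[CH:6]2`. Both carry a three-membered ring of carbon, oxygen and nitrogen fused to a four-membered ring. C3 is a bridgehead, bonded to the ring oxygen, to N9 and to C6. C4 bears a methyl group in both. The one group that varies sits on C3 itself.

What must happen? C3-N9 breaks. That opens both small rings into the five-membered ring of `C=Cc1cc(C)no1` or `[H]/N=C\c1cc(C)no1`. The varied group stands directly on an atom that gives up a bond. I note that and move on.

What would one expect from the structures alone? The forecaster reasoned that the group on C3 should steady the developing p-character there as that carbon flattens. It reasoned that both groups could conjugate with C3, so the difference between them should be slight. The forecaster pictured the bonding pair drifting toward N9, which would leave C3 somewhat positive. It thought a donating vinyl group would suit that, while a withdrawing imine would not. The forecaster also thought the cis imine would put its nitrogen end near the ring, at some cost. It expected the vinyl member to have the lower barrier, by a slim margin.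

Now I need energies, and the convention comes with them: energies are given in electronic energy at ωB97M-V/def2-TZVP//B3LYP-D3(BJ)/def2-SVP in the gas phase, unless something else is named, and a barrier is counted from the minimum at the reactant end of the path. On the order of the two members, the blind forecast that the vinyl member would have the lower barrier holds: the barrier in electronic energy above the minimum at the reactant end of the path at ωB97M-V/def2-TZVP//B3LYP-D3(BJ)/def2-SVP in the gas phase for the vinyl member, 22.7 kcal/mol, is lower than that for the iminomethyl (cis) member, 26.0 kcal/mol. The step from one member to the other comes next: the barrier in electronic energy above the minimum at the reactant end of the path at ωB97M-V/def2-TZVP//B3LYP-D3(BJ)/def2-SVP in the gas phase of the iminomethyl (cis) member lies 3.3 kcal/mol above that of the vinyl member. The blind forecast of 1.2 kcal/mol for the gap by which the vinyl member would lie below the other, both barriers taken in electronic energy above the minimum at the reactant end of the path at ωB97M-V/def2-TZVP//B3LYP-D3(BJ)/def2-SVP in the gas phase, came out 2.1 kcal/mol too small.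

Now the transition states. A word on terms: by bond order is meant the Wiberg bond order in the IAO basis, at B3LYP-D3(BJ)/def2-SVP. The group stands on C3. The bond to ask about is C3-N9. In the calculation, the two members are about the same in the C3-N9 distance and the share of its change in bond order that C3-N9 has made, all at the transition state. On position along the path, the transition state is late in both members.

Where does the step end? The computed end points say that the reaction energy in electronic energy between the minima at the two ends of the path at ωB97M-V/def2-TZVP//B3LYP-D3(BJ)/def2-SVP in the gas phase for the vinyl member, -69.0 kcal/mol, and that for the iminomethyl (cis) member, -69.0 kcal/mol, are about the same.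

One more check, at the level of the geometries themselves. There the vinyl member has a 20.4 kcal/mol barrier in electronic energy above the minimum at the reactant end of the path at B3LYP-D3(BJ)/def2-SVP in the gas phase for the vinyl member. The iminomethyl (cis) member has a 23.6 kcal/mol barrier in electronic energy above the minimum at the reactant end of the path at B3LYP-D3(BJ)/def2-SVP in the gas phase for the iminomethyl (cis) member.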